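The question is how high the barrier of the step `c1ccc(/[N:2]=[CH:5]/[CH:6]=[CH:9]\[CH3:3])cc1>>c1ccc([NH:2]/[CH:5]=[CH:6]\[CH:9]=[CH2:3])cc1` lies and what its transition state looks like. The forecaster saw the two structures, the bonds that change, the level and the medium; it saw no number of the calculation.

The structures can be read directly. In the reactant, N2 carries the phenyl ring and is doubly bonded to C5. C5 is joined to C6, C6 is doubly bonded to C9, and C9 holds the methyl carbon C3, which bears H3. Going to the product, H3-C3 breaks and H3-N2 forms. C5-N2 drops to a single bond and C6-C5 rises to a double bond. C9-C6 drops to a single bond and C3-C9 rises to a double bond.

The step drawn here, read from left to right, is a [1,5] sigmatropic shift of hydrogen from a methyl group, cis to the imine carbon and facing the lone pair of nitrogen, to the nitrogen of a 1-azadiene, giving a dienamine.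

The forecaster reasoned that the hydrogen would have to be shared between two atoms at once. It thought the chain would have to bend into a tight cyclic geometry at a cost in conjugation. The forecaster expected cleavage at C3 to be the expensive part, because it mistook that carbon, which is allylic, for an ordinary and unactivated one. It thought nitrogen would help a little, since the migrating hydrogen could carry some protic character toward the lone pair. The forecaster inferred its barrier from these costs and this help. It judged the exchange of an imine and an alkene for an enamine and a terminal vinyl group to be roughly even, mistakenly calling that alkene isolated when it is conjugated with the imine. The forecaster concluded that the transition state should therefore be central. It reasoned that the hydrogen should sit about midway, with its bond to carbon slightly longer than its bond to the small, electronegative nitrogen.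

As to the energies, unless something else is named, an energy here is an electronic energy at ωB97M-V/def2-TZVP on geometries from B3LYP-D3(BJ)/def2-SVP in the gas phase and a barrier is counted from the reactant at its lowest located minimum. The energy balance of the step comes to a reaction energy of 0.4 kcal/mol between the reactant and the product, each at its lowest located minimum, in electronic energy at ωB97M-V/def2-TZVP//B3LYP-D3(BJ)/def2-SVP in the gas phase. For the climb to the saddle point, the calculation gives a barrier of 28.6 kcal/mol above the reactant at its lowest located minimum, in electronic energy at ωB97M-V/def2-TZVP//B3LYP-D3(BJ)/def2-SVP in the gas phase. The blind forecast of 35.0 kcal/mol for the barrier in electronic energy above the reactant at its lowest located minimum at ωB97M-V/def2-TZVP//B3LYP-D3(BJ)/def2-SVP in the gas phase lies 6.4 kcal/mol over the calculated value.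

The path runs in one stage, and the saddle point on it has a single imaginary frequency of 1839i cm-1. H3-N2 makes up 53% of the stretching of the two forming and breaking bonds in the imaginary mode, and H3-C3 makes up 47% of the stretching of the two forming and breaking bonds in the imaginary mode.

On the carbon side the path opens with H3-C3 measuring 1.10 Å at the reactant end of the path, and the optimised saddle point has H3-C3 measuring 1.39 Å at the transition state. The forecast of 1.38 Å for H3-C3 is 0.01 Å shorter than the calculated value and counts as a hit. The nitrogen side of the path finishes with H3-N2 measuring 1.01 Å at the product end of the path, while the computed saddle point has H3-N2 measuring 1.34 Å at the transition state. The forecast of 1.32 Å for H3-N2 is 0.02 Å shorter than the calculated value and counts as a hit.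

For the progress of the bonds, bond orders are Wiberg bond orders in the IAO basis and charges are IAO charges, at B3LYP-D3(BJ)/def2-SVP. The migrating hydrogen is held by a bond order of 0.43 for H3-N2 at the transition state and a bond order of 0.45 for H3-C3. In the chain the saddle point has a bond order of 1.35 for C3-C9 and a bond order of 1.35 for C6-C5. Beside these stand a bond order of 1.48 for C9-C6 and a bond order of 1.49 for C5-N2. H3-N2 stands at 48% of its change in bond order, and H3-C3 stands at 52% of its change in bond order. The two forming and breaking bonds have made 50% of their change in bond order on average, and H3-C3 and H3-N2 are about equally far along at the transition state. The blind forecast that the transition state would be central holds: the saddle point is central.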